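Start with what sits on the reacting atoms. The diene `[CH2:7]=[CH:1]/[CH:8]=[CH:6]/Br` carries bromine on C6, while its other end, C7, is a plain methylene. In `C[C:4]1=[CH:5]CCC1=O` the ring double bond joins C4 and C5. C4 bears the methyl group and is bonded to the carbonyl carbon, and C5 has one hydrogen. Two bonds form, C7-C5 and C6-C4. C1-C8 rises to a double bond, while C7-C1, C8-C6 and C5-C4 each drop to a single bond. The reacting atoms form a ring of six at the exo transition state, and the product is `C[C@:4]12C(=O)CC[C@H:5]1[CH2:7][CH:1]=[CH:8][C@@H:6]2Br`, with C4 bonded to four carbons and standing next to the carbon that holds bromine.

Before any numbers, the blind estimate. The forecaster reasoned that the ketone makes the ring double bond a willing partner, and it reasoned that bromine should weaken the diene somewhat by induction. It expected the joining of two substituted carbons, one of them becoming quaternary, to push the barrier toward the upper end of the usual range for such cycloadditions. For the reaction energy the forecaster reasoned that trading two pi bonds for two sigma bonds should release a lot of energy, though it expected the fused bicyclic frame to take some of that back.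

Convention for my notes: what follows is electronic energy at ωB97M-V/def2-TZVP on geometries from B3LYP-D3(BJ)/def2-SVP in the gas phase wherever nothing else is named, with each barrier counted from the separated molecules. The saddle point comes out with a 22.3 kcal/mol barrier in electronic energy above the separated molecules at ωB97M-V/def2-TZVP//B3LYP-D3(BJ)/def2-SVP in the gas phase. On the height of the climb, the blind forecast of 26.0 kcal/mol for the barrier in electronic energy above the separated molecules at ωB97M-V/def2-TZVP//B3LYP-D3(BJ)/def2-SVP in the gas phase was 3.7 kcal/mol too high. The whole step has a -39.3 kcal/mol reaction energy in electronic energy between the separate, relaxed molecules of the two sides at ωB97M-V/def2-TZVP//B3LYP-D3(BJ)/def2-SVP in the gas phase. The blind forecast of -30.0 kcal/mol for the reaction energy in electronic energy between the separate, relaxed molecules of the two sides at ωB97M-V/def2-TZVP//B3LYP-D3(BJ)/def2-SVP in the gas phase was 9.3 kcal/mol too high.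

Now the zero of the count. With the other starting point the same saddle point shows a 23.8 kcal/mol barrier in electronic energy above the complex of the two partners at ωB97M-V/def2-TZVP//B3LYP-D3(BJ)/def2-SVP in the gas phase. At the geometry's own level, counted from the complex of the two partners the barrier in electronic energy at B3LYP-D3(BJ)/def2-SVP in the gas phase is 3.0 kcal/mol higher than counted from the separated molecules. Keep basis-set superposition in mind: with a double-zeta basis, partners that sit close use each other's basis functions, so the complex and the saddle point both come out a few kcal/mol too low relative to the separated molecules.

Next, the level of theory: keeping the structures of the saddle point and of the minima on both sides as B3LYP-D3(BJ)/def2-SVP gave them, the barrier in electronic energy above the separated molecules in the gas phase is 15.0 kcal/mol at B3LYP-D3(BJ)/def2-SVP, 28.4 kcal/mol at B3LYP/6-31G(d), 19.5 kcal/mol at B3LYP-D3(BJ)/def2-TZVP, 23.4 kcal/mol at ωB97X-D/def2-TZVP and 22.3 kcal/mol at ωB97M-V/def2-TZVP. Solvent models come at the end of these notes. For acetonitrile, going from the gas phase to the SMD (solvation model based on density) continuum model of acetonitrile at B3LYP-D3(BJ)/def2-SVP, in electronic energy, moves the barrier, counted from the separated molecules, by 0.1 kcal/mol, which counts as about the same. For toluene, going from the gas phase to the SMD (solvation model based on density) continuum model of toluene at B3LYP-D3(BJ)/def2-SVP, in electronic energy, raises the barrier, counted from the separated molecules, by 1.1 kcal/mol.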